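`C[c:4]1[n:9][c:5](N)[c:1](N)[nH:6]1`

A methyl group on C4, amino groups on C5 and C1 and a hydrogen on N6 mark the five-membered ring of the reactant in `C[c:4]1[n:9][c:5](N)[c:1](N)[nH:6]1>>[H]/[N:6]=[C:1](\N)[C:5]1(N)[N:9]=[C:4]1C`. The bonds that change in this step: a carbon-carbon bond forms, an aromatic carbon-nitrogen bond breaks, two aromatic carbon-nitrogen bonds become double bonds, an aromatic carbon-carbon bond becomes a single bond and an aromatic carbon-nitrogen bond becomes a single bond; the members of its class, steps that start from one molecule, drawn from two public data sets and recomputed here, share this pattern. Of a structure only the changing bonds, and which of them have an atom in common, decide on membership; 9 non-hydrogen atoms is the largest member's size. The reactant is an imidazole whose ring runs C4, N9, C5, C1, N6 and back to C4: C4 stands between the two ring nitrogens, and N9 carries no hydrogen. One molecule stands on each side of the arrow, and the two are isomers. The ring opens at N6-C4, which breaks. C5-C4 forms, joining the carbon with the methyl group to a carbon with an amino group. C4 and C5 are both bonded to N9 in the reactant, and the new bond closes a ring on that nitrogen. C1-C5 drops to a single bond and C5-N9 drops to a single bond. N6-C1 rises to a double bond and C4-N9 rises to a double bond. The product is built on a three-membered ring of C4, C5 and N9. C4 in it bears the methyl group, and C5 has four neighbours: N9, C4, its amino group and C1. Outside the ring, C1 bears an amino group and an imine nitrogen, N6, with one hydrogen on it. Measured from the minimum at the reactant end of the path, the two barriers share one level, B3LYP-D3(BJ)/def2-SVP in the gas phase, which also gave geometries and harmonic frequencies; in this class one molecule passes through the saddle point. Vibrations keep half a quantum each even at absolute zero: the zero-point energy; its change on the way to the saddle point goes into the barrier. The electronic barrier of this step, 89.6 kcal/mol, becomes 86.0 kcal/mol with zero-point energy: the correction amounts to -3.6 kcal/mol. The class is counted over 51 steps: their median correction is -3.8 kcal/mol, and four in five of them fall between -4.5 kcal/mol and -3.1 kcal/mol; the step told here lies inside that range. A margin of 0.7 kcal/mol around the electronic barrier less 3.8 kcal/mol took in at least four in five of these steps: keep it for a further step. Applied here the rule yields 85.8 kcal/mol, the calculation 86.0 kcal/mol; that leaves 0.2 kcal/mol, which is inside the margin.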